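The bonds that have to break in `COC(=O)[C:7]1=[C:8](c2ccco2)[CH2:6][O:9][C:5](=O)[CH2:3]1>>COC(=O)[C:7]([C:8](c1ccco1)=[CH2:6])=[CH2:3].O=[C:5]=[O:9]` are C3-C5 and C6-O9. As drawn, from left to right, this step is a retro-hetero-Diels-Alder loss of carbon dioxide from a 3,6-dihydro-2-pyranone to a diene. The reactant is a six-membered lactone whose ring runs C7, C8, C6, O9, C5, C3, with C3 bonded back to C7. C7-C8 is the one carbon-carbon double bond of that ring. C5 is the carbonyl carbon of the lactone, and it carries the carbonyl oxygen and the ring oxygen O9. C3 and C6 each carry two hydrogens; C3 links C5 to C7, and C6 links C8 to O9. C7 bears a methyl ester group, and C8 bears a furan ring, attached through the furan carbon next to its oxygen. C3-C5 joins the carbonyl carbon to a ring carbon, and C6-O9 is the alkyl-oxygen bond of the lactone. The two breaks separate C5, with O9 and the carbonyl oxygen, from the four carbons C3, C7, C8 and C6. No pair of atoms that are apart in the reactant becomes bonded in the products; the remaining changes are changes of bond order between atoms already joined. In carbon dioxide, O9-C5 rises to a double bond. In the diene, C3-C7 and C8-C6 each rise to a double bond, C7-C8 drops to a single bond, and C3 and C6 stand at the two ends of the chain. Barriers are told in electronic energy, at B3LYP-D3(BJ)/def2-SVP; each barrier stands above the reactant at its lowest located minimum; a solvent model enters by single points alone, on the geometries optimised in the gas phase. This step's barrier is 46.6 kcal/mol in the gas phase and 43.2 kcal/mol in a conductor-like polarizable continuum model of acetonitrile; that makes a shift of -3.4 kcal/mol. Across the 493 steps counted in this class, the shifts centre on a median of -2.4 kcal/mol, with eight of ten inside -4.2 kcal/mol to -0.8 kcal/mol; this step, itself counted, lies within that span. Where a further step of this class comes in, the barrier in the conductor-like model of acetonitrile is estimated as the one in the gas phase less 2.4 kcal/mol; that estimate has a margin of 1.8 kcal/mol (so far does the span reach from its median); no error of a continuum model is in that margin, only the spread of the shift; the margin of this class is larger than half of its median shift (1.8 kcal/mol against 2.4 kcal/mol): in eight of ten counted steps the barrier shifts the same way, by -4.2 kcal/mol at one end and -0.8 kcal/mol at the other. Carried out on this step, the rule gives 46.6 kcal/mol less 2.4 kcal/mol, that is 44.2 kcal/mol, beside 43.2 kcal/mol computed in the conductor-like model of acetonitrile, and that leaves 1.0 kcal/mol, inside the margin; the barrier in the gas phase, left as it is, lies 3.4 kcal/mol from the value computed in the conductor-like model of acetonitrile.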